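Start with what the drawing shows. In `CC(=O)[C:3]#[N+:1][O-:4]` the reacting carbon C3 carries an acetyl group on one side and is tied to N1 on the other, and N1, drawn with a positive charge, carries the negatively charged O4. In `C1CC1[C:2]#[CH:8]` the alkyne carbon C2 bears a cyclopropyl ring, while its neighbour C8 has only a hydrogen. The product `CC(=O)[c:3]1[n:1][o:4][cH:8][c:2]1C1CC1` is a five-membered ring of three carbons, one nitrogen and one oxygen, with the acetyl group and the cyclopropyl group on adjacent ring carbons.

Two bonds must be made to get there. C3-C2 forms, joining the two substituted carbons. O4-C8 forms, joining the oxygen end to the unsubstituted alkyne carbon. At the saddle point the reacting atoms C3, N1, O4, C8 and C2 make up a ring of five atoms. The geometries of the starting molecules, the saddle point and the product were all optimised at B3LYP-D3(BJ)/def2-SVP in the gas phase; every other level named below is an energy evaluated on those same structures.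

What a chemist wants from this is the height of the hill. How high is the barrier at the level that found the geometry? What does each of the other levels make of it? And how much energy is released on closing the ring?

A word on conventions: unless something else is named, an energy here is an electronic energy at B3LYP-D3(BJ)/def2-SVP in the gas phase, and a barrier is counted from the separated molecules. For the geometry's own level the result is a barrier of 8.8 kcal/mol in electronic energy above the separated molecules at B3LYP-D3(BJ)/def2-SVP in the gas phase. The second calculation yields a barrier of 14.8 kcal/mol in electronic energy above the separated molecules at B3LYP/def2-SVP//B3LYP-D3(BJ)/def2-SVP in the gas phase. Next in the series is a barrier of 9.4 kcal/mol in electronic energy above the separated molecules at PBE0-D3(BJ)/def2-SVP//B3LYP-D3(BJ)/def2-SVP in the gas phase. Then come the two calculations that share one name and differ in basis set, starting with a barrier of 12.8 kcal/mol in electronic energy above the separated molecules at M06-2X/6-31G(d)//B3LYP-D3(BJ)/def2-SVP in the gas phase. Its partner returns a barrier of 16.8 kcal/mol in electronic energy above the separated molecules at M06-2X/def2-TZVP//B3LYP-D3(BJ)/def2-SVP in the gas phase. The remaining level supplies a barrier of 13.8 kcal/mol in electronic energy above the separated molecules at ωB97M-V/def2-TZVP//B3LYP-D3(BJ)/def2-SVP in the gas phase.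

Now the energy of ring closure. The geometry's own level finds a reaction energy in electronic energy between the separate, relaxed molecules of the two sides at B3LYP-D3(BJ)/def2-SVP in the gas phase that comes to -82.8 kcal/mol. The second calculation has a reaction energy in electronic energy between the separate, relaxed molecules of the two sides at B3LYP/def2-SVP//B3LYP-D3(BJ)/def2-SVP in the gas phase that comes to -76.4 kcal/mol. After that stands a reaction energy in electronic energy between the separate, relaxed molecules of the two sides at PBE0-D3(BJ)/def2-SVP//B3LYP-D3(BJ)/def2-SVP in the gas phase that comes to -90.6 kcal/mol. The pair that differs in basis set has a reaction energy in electronic energy between the separate, relaxed molecules of the two sides at M06-2X/6-31G(d)//B3LYP-D3(BJ)/def2-SVP in the gas phase that comes to -90.7 kcal/mol, and then a reaction energy in electronic energy between the separate, relaxed molecules of the two sides at M06-2X/def2-TZVP//B3LYP-D3(BJ)/def2-SVP in the gas phase that comes to -81.9 kcal/mol. The sixth entry is a reaction energy in electronic energy between the separate, relaxed molecules of the two sides at ωB97M-V/def2-TZVP//B3LYP-D3(BJ)/def2-SVP in the gas phase that comes to -86.0 kcal/mol.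

Finally the barrier shifts, in the same sequence of levels. Going from B3LYP-D3(BJ)/def2-SVP to B3LYP/def2-SVP//B3LYP-D3(BJ)/def2-SVP, in electronic energy in the gas phase, raises the barrier, counted from the separated molecules, by 6.0 kcal/mol. Going from B3LYP-D3(BJ)/def2-SVP to PBE0-D3(BJ)/def2-SVP//B3LYP-D3(BJ)/def2-SVP, in electronic energy in the gas phase, moves the barrier, counted from the separated molecules, by 0.6 kcal/mol, which counts as about the same. Going from B3LYP-D3(BJ)/def2-SVP to M06-2X/6-31G(d)//B3LYP-D3(BJ)/def2-SVP, in electronic energy in the gas phase, raises the barrier, counted from the separated molecules, by 4.0 kcal/mol. Going from B3LYP-D3(BJ)/def2-SVP to M06-2X/def2-TZVP//B3LYP-D3(BJ)/def2-SVP, in electronic energy in the gas phase, raises the barrier, counted from the separated molecules, by 8.0 kcal/mol. Going from B3LYP-D3(BJ)/def2-SVP to ωB97M-V/def2-TZVP//B3LYP-D3(BJ)/def2-SVP, in electronic energy in the gas phase, raises the barrier, counted from the separated molecules, by 5.0 kcal/mol.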